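Let us begin with what we can read off the board. We have one carbonyl oxide, `C=[O+][O-]`, and two alkenes to set against it. In the first alkene, `CC(=O)N(C)[C:1](C)=[CH2:6]`, C1 carries a methyl group and an acetyl(methyl)amino group, while C6 is a bare methylene end. In the second, `C[C:1](c1ccccc1)=[CH2:6]`, C1 carries the same methyl group and a phenyl group. The one change we have made sits directly on C1, an atom that gains a bond.

We write the step out for the first alkene: `[CH2:5]=[O+:4][O-:7].CC(=O)N(C)[C:1](C)=[CH2:6]>>CC(=O)N(C)[C@:1]1(C)[CH2:5][O:4][O:7][CH2:6]1`. C5-C1 forms and O7-C6 forms. C5-O4 drops to a single bond, and C1-C6 drops to a single bond. The phenyl member is drawn the same way, with its own group on C1.

Now, what would one expect from these structures alone? The forecaster mistook O7 for the electrophilic end, which in a carbonyl oxide is the carbon, C5. On that premise, it thought that positive character would build at C1 as the step develops. It argued that a group able to push electron density into that centre should help. The forecaster judged that the nitrogen lone pair would be a stronger donor there than the phenyl ring. It reasoned that part of the phenyl effect would be spent on the starting alkene. The forecaster thought that the acyl group would erode part of the nitrogen's advantage. The forecaster expected the acetyl(methyl)amino member to have the lower barrier, and it guessed at the size of the gap.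

The level is ωB97M-V/def2-TZVP//B3LYP-D3(BJ)/def2-SVP in the gas phase and the energies are given in electronic energy, unless something else is named; a barrier is counted from the separated molecules. The blind forecast that the acetyl(methyl)amino member would have the lower barrier does not hold: the barrier in electronic energy above the separated molecules at ωB97M-V/def2-TZVP//B3LYP-D3(BJ)/def2-SVP in the gas phase for the phenyl member, -2.8 kcal/mol, is lower than that for the acetyl(methyl)amino member, -1.6 kcal/mol. On the size of the gap, the blind forecast of 2.0 kcal/mol for the gap by which the acetyl(methyl)amino member would lie below the other, both barriers taken in electronic energy above the separated molecules at ωB97M-V/def2-TZVP//B3LYP-D3(BJ)/def2-SVP in the gas phase, came out 3.2 kcal/mol too large. Setting the two members side by side, the barrier in electronic energy above the separated molecules at ωB97M-V/def2-TZVP//B3LYP-D3(BJ)/def2-SVP in the gas phase of the acetyl(methyl)amino member lies 1.2 kcal/mol above that of the phenyl member.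

Let us look at the two transition states. The group stands on C1. The bond to ask about next is C5-C1. In the calculation, C5-C1 at the transition state of the acetyl(methyl)amino member, 2.34 Å, is shorter than that bond at the transition state of the phenyl member, 2.42 Å. Then we go across to the methylene end, where the partner bond is O7-C6. Here O7-C6 at the transition state of the acetyl(methyl)amino member, 2.26 Å, is shorter than that bond at the transition state of the phenyl member, 2.35 Å.

Distances are one measure, and we also want to know how far each bond has come. Bond orders are Wiberg bond orders in the IAO basis, at B3LYP-D3(BJ)/def2-SVP. For the bond on C1, the share of its change in bond order that C5-C1 has made at the transition state of the phenyl member, 19%, is smaller than that at the transition state of the acetyl(methyl)amino member, 26%. At the methylene end, the share of its change in bond order that O7-C6 has made at the transition state of the phenyl member, 20%, is smaller than that at the transition state of the acetyl(methyl)amino member, 26%.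

How evenly do the two bonds move within each member? O7-C6 and C5-C1 are about equally far along at the transition state of the phenyl member, and O7-C6 and C5-C1 are about equally far along at the transition state of the acetyl(methyl)amino member. And where on the path do the two saddle points stand? The transition state is early in both members.

Now we go to the end of the step, the ring products `CC(=O)N(C)C1(C)COOC1` and `CC1(c2ccccc2)COOC1`. The reaction energy in electronic energy between the separate, relaxed molecules of the two sides at ωB97M-V/def2-TZVP//B3LYP-D3(BJ)/def2-SVP in the gas phase for the phenyl member, -67.5 kcal/mol, and that for the acetyl(methyl)amino member, -66.7 kcal/mol, are about the same.

Does the C5-C1 distance at the transition state go along with the barrier in this pair?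

In this pair the lower barrier in electronic energy above the separated molecules at ωB97M-V/def2-TZVP//B3LYP-D3(BJ)/def2-SVP in the gas phase goes with the longer C5-C1 distance at the transition state.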